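`O=C1CC[N+:6](=[CH2:3])[N-:8]1.COC(=O)C[C:7]#[CH:2]>>COC(=O)C[C:7]1=[CH:2][N:8]2C(=O)CC[N:6]2[CH2:3]1`

`O=C1CC[N+:6](=[CH2:3])[N-:8]1.N#CC[C:7]#[CH:2]>>N#CC[C:7]1=[CH:2][N:8]2C(=O)CC[N:6]2[CH2:3]1`

The two reactions drawn here belong to one class: read from left to right, each is a 1,3-dipolar cycloaddition of an azomethine imine to an alkyne.

Same in both: the azomethine imine. Its five-membered ring runs N8, N6, two methylene carbons, then a carbonyl carbon bonded back to N8. N6 carries the formal plus charge and a double bond out to the methylene carbon C3; N8 carries the formal minus charge. The other partner in each case is a terminal alkyne, with C2 as the end carbon bearing hydrogen and C7 as the inner carbon. Two bonds form in both reactions: C3-C7 and N8-C2. As drawn, no bond breaks outright. C3-N6 drops to a single bond, and C7-C2, triple in the alkyne, is a double bond in the product. The one change is the group on C7, an atom that gains a bond: in the (methoxycarbonyl)methyl member it is a methylene carrying a methyl ester, in the cyanomethyl member a methylene carrying a cyano group. In each, that methylene is bonded straight to C7. Each product is neutral and bicyclic: a new five-membered ring of C3, C7, C2, N8 and N6 shares N6 and N8 with the old ring and keeps the group on C7.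

The geometries come from B3LYP-D3(BJ)/def2-SVP for both kinds of energy, the harmonic frequencies from the same level; a gap is called only where it is larger than 1.0 kcal/mol; the zero of both barriers is the separated molecules; the level B3LYP-D3(BJ)/def2-SVP and the gas phase apply to every barrier here; to get the zero-point-corrected energy, the harmonic vibrations' zero-point energy is added to the electronic energy.

In electronic energy the calculation gives 2.7 kcal/mol for the (methoxycarbonyl)methyl member and 3.9 kcal/mol for the cyanomethyl member; the gap is 1.2 kcal/mol, and the lower barrier is the (methoxycarbonyl)methyl member's.

In the zero-point-corrected energy, the (methoxycarbonyl)methyl member has a barrier of 4.2 kcal/mol and the cyanomethyl member one of 5.3 kcal/mol; the gap is 1.1 kcal/mol, and the lower barrier is the (methoxycarbonyl)methyl member's.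

From electronic energy to the zero-point-corrected energy the (methoxycarbonyl)methyl member's barrier moves by +1.5 kcal/mol and the cyanomethyl member's by +1.4 kcal/mol; with its sign, as the cyanomethyl member's barrier less the (methoxycarbonyl)methyl member's, the gap reads +1.2 kcal/mol and then +1.1 kcal/mol: a move of 0.1 kcal/mol.

Taking the counted pairs of the class together, 99 pairs of 121 reactions, 1.0 kcal/mol is the median size of a barrier's move and 0.2 kcal/mol that of a gap's; eight of ten gaps move by 0.3 kcal/mol or less; counted over the 71 pairs whose gap is called in electronic energy: the same order in the zero-point-corrected energy in 70, the other order in none, too close to call in 1; this pair is one of those counted.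

Turning to a further pair of the class, take the gap in electronic energy as the estimate of the gap in the zero-point-corrected energy, usually to within 0.3 kcal/mol; a barrier by itself moves by 1.0 kcal/mol in the median, at least twice as far as a gap (0.2 kcal/mol); how true the harmonic treatment is lies outside these numbers.

With 0.1 kcal/mol, the move of this pair's gap lies within the allowance of 0.3 kcal/mol; the order of the two holds, with the (methoxycarbonyl)methyl member the lower in electronic energy as in the zero-point-corrected energy.

How often such an estimate holds was counted on some computed cases of the class; for further cases it may hold less often.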